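What sits at the reacting atoms? The step is drawn as `COC[C@H:8]1[CH2:2][c:6]2[cH:1][cH:4][cH:10][cH:3][c:5]21>>COC/[CH:8]=[c:5]1/[c:6](=[CH2:2])[cH:1][cH:4][cH:10][cH:3]1`. C8 carries the methoxymethyl group and one hydrogen, and C2 is a ring methylene. C8, C2, C6 and C5 make up a four-membered ring, and C5 and C6 also belong to the six-membered carbon ring. C8-C2 breaks. C8-C5 rises to a double bond, and C6-C2 rises to a double bond.

The step drawn here, read from left to right, is an electrocyclic ring opening of a cyclobutene.

What would one expect from these structures alone? The forecaster reasoned that the six-membered ring would sacrifice its aromatic stabilization in the product. It thought this loss would outweigh the gain from opening the four-membered ring, so the product should lie above the reactant. Much of that stabilization should already be gone at the transition state, and the forecaster judged that this would set the height of the barrier. The forecaster judged the methoxymethyl group a simple alkyl-type substituent. It should lower the barrier slightly and leave the reaction energy like that of the parent system.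

Any number needs its terms stated first: unless something else is named, barriers are counted from the reactant at its lowest located minimum and given in electronic energy, in the gas phase, at ωB97M-V/def2-TZVP//B3LYP-D3(BJ)/def2-SVP. How high is the saddle point, then? The calculation gives a 45.8 kcal/mol barrier at ωB97M-V/def2-TZVP//B3LYP-D3(BJ)/def2-SVP in the gas phase, in electronic energy, above the reactant at its lowest located minimum. The blind forecast of 38.0 kcal/mol for the barrier in electronic energy above the reactant at its lowest located minimum at ωB97M-V/def2-TZVP//B3LYP-D3(BJ)/def2-SVP in the gas phase turned out 7.8 kcal/mol too low.

But is that the only honest figure for this barrier? Take the zero-point energy of the vibrations into account, and the saddle point stands at a 43.5 kcal/mol barrier at ωB97M-V/def2-TZVP//B3LYP-D3(BJ)/def2-SVP in the gas phase, in electronic energy with zero-point energy, above the reactant at its lowest located minimum.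

The enthalpy of activation is the difference in enthalpy between the saddle point and the reactant, the electronic energy with zero-point and thermal terms added. For this step the computed value is a 43.6 kcal/mol barrier at ωB97M-V/def2-TZVP//B3LYP-D3(BJ)/def2-SVP in the gas phase, in enthalpy, above the reactant at its lowest located minimum.

What about free energy? Here the answer is a 43.3 kcal/mol barrier at ωB97M-V/def2-TZVP//B3LYP-D3(BJ)/def2-SVP in the gas phase, in free energy (harmonic, 1 atm), above the reactant at its lowest located minimum. Does the treatment of the low modes matter? That question brings a 43.4 kcal/mol barrier at ωB97M-V/def2-TZVP//B3LYP-D3(BJ)/def2-SVP in the gas phase, in free energy (low modes after Grimme, 1 atm), above the reactant at its lowest located minimum. And the standard state? The last entry in this series is a 43.4 kcal/mol barrier at ωB97M-V/def2-TZVP//B3LYP-D3(BJ)/def2-SVP in the gas phase, in free energy (low modes after Grimme, 1 M), above the reactant at its lowest located minimum.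

One question remains about the barrier: which minimum serves as the zero? The end of the path is a starting point of its own, and the same saddle point has a 43.8 kcal/mol barrier at ωB97M-V/def2-TZVP//B3LYP-D3(BJ)/def2-SVP in the gas phase, in electronic energy, above the minimum at the reactant end of the path.

Where does the step lead?

The calculation yields a reaction energy of 14.2 kcal/mol at B3LYP-D3(BJ)/def2-SVP in the gas phase, in electronic energy, between the minima at the two ends of the path. The step has a reaction energy of 17.8 kcal/mol at ωB97M-V/def2-TZVP//B3LYP-D3(BJ)/def2-SVP in the gas phase, in electronic energy, between the minima at the two ends of the path. Another count brings a reaction energy of 19.9 kcal/mol at ωB97M-V/def2-TZVP//B3LYP-D3(BJ)/def2-SVP in the gas phase, in electronic energy, between the reactant and the product, each at its lowest located minimum. The blind forecast of 11.0 kcal/mol for the reaction energy in electronic energy between the reactant and the product, each at its lowest located minimum at ωB97M-V/def2-TZVP//B3LYP-D3(BJ)/def2-SVP in the gas phase turned out 8.9 kcal/mol too low.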